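The step as drawn is `O=[N+]([O-])c1cccc(-c2cc[c:7]([N+:3]#[C-:6])cc2)c1>>O=[N+]([O-])c1cccc(-c2cc[c:7]([C:6]#[N:3])cc2)c1`. On the left, C7 is a carbon of a benzene ring and carries the isocyano group through N3, with C6 at the open end. N3 bears the formal plus charge and C6 the formal minus. Para to C7, that ring is joined to a second benzene ring, whose nitro group stands meta to the link between the rings. On the right, C6 sits on C7, N3 is the end atom, and the cyano group has no formal charges. So the new bond C7-C6 forms and C7-N3 breaks, while the rest of the skeleton stays as drawn.

The step drawn here, read from left to right, is a rearrangement of an isocyanide to a nitrile.

The forecaster pictured the aryl group moving from N3 to C6 in a single concerted step, with C7 bound to both. The forecaster reasoned that the ring could assist the shift through its pi system. It thought the nitro group on the distant ring should slightly reduce the ring's ability to carry positive character at C7. The forecaster judged that the barrier should sit toward the high end, with no strong acceleration. For the overall energy, the forecaster reasoned that the nitrile should be substantially more stable than the charge-separated isocyanide. It expected the aryl group to narrow that gap a little and the electron-poor ring to change it only slightly.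

Now for the numbers: the level is ωB97M-V/def2-TZVP//B3LYP-D3(BJ)/def2-SVP in the gas phase and the energies are given in electronic energy, unless something else is named; a barrier is counted from the reactant at its lowest located minimum. The rearrangement faces a barrier in electronic energy above the reactant at its lowest located minimum at ωB97M-V/def2-TZVP//B3LYP-D3(BJ)/def2-SVP in the gas phase that comes to 37.2 kcal/mol. The blind forecast of 37.0 kcal/mol for the barrier in electronic energy above the reactant at its lowest located minimum at ωB97M-V/def2-TZVP//B3LYP-D3(BJ)/def2-SVP in the gas phase was 0.2 kcal/mol too low, which counts as a hit. A second starting point is on offer, and from it the calculation gives a barrier in electronic energy above the minimum at the reactant end of the path at ωB97M-V/def2-TZVP//B3LYP-D3(BJ)/def2-SVP in the gas phase that comes to 37.2 kcal/mol.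

The whole conversion of isocyanide into nitrile comes with a reaction energy of -19.6 kcal/mol in electronic energy between the separate, relaxed molecules of the two sides at ωB97M-V/def2-TZVP//B3LYP-D3(BJ)/def2-SVP in the gas phase. The blind forecast of -22.0 kcal/mol for the reaction energy in electronic energy between the separate, relaxed molecules of the two sides at ωB97M-V/def2-TZVP//B3LYP-D3(BJ)/def2-SVP in the gas phase was 2.4 kcal/mol too low.

Back to the barrier, and to the choice of method. With the saddle point and the minima on both sides kept as optimised at B3LYP-D3(BJ)/def2-SVP, the barrier in electronic energy above the reactant at its lowest located minimum in the gas phase comes to 42.1 kcal/mol at B3LYP-D3(BJ)/def2-SVP, 37.4 kcal/mol at M06-2X/6-311+G(d,p), 37.8 kcal/mol at PBE0-D3(BJ)/def2-TZVP, 42.2 kcal/mol at ωB97X-D/def2-SVP and 37.2 kcal/mol at ωB97M-V/def2-TZVP. Next, each method can be set against the one that made the geometries. Going from B3LYP-D3(BJ)/def2-SVP to M06-2X/6-311+G(d,p)//B3LYP-D3(BJ)/def2-SVP, in electronic energy in the gas phase, lowers the barrier, counted from the reactant at its lowest located minimum, by 4.6 kcal/mol. Then, going from B3LYP-D3(BJ)/def2-SVP to PBE0-D3(BJ)/def2-TZVP//B3LYP-D3(BJ)/def2-SVP, in electronic energy in the gas phase, lowers the barrier, counted from the reactant at its lowest located minimum, by 4.2 kcal/mol. In the third comparison, going from B3LYP-D3(BJ)/def2-SVP to ωB97X-D/def2-SVP//B3LYP-D3(BJ)/def2-SVP, in electronic energy in the gas phase, moves the barrier, counted from the reactant at its lowest located minimum, by 0.1 kcal/mol, which counts as about the same.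

Solvent comes at the end of the list. Going from the gas phase to a conductor-like polarizable continuum model of acetonitrile at B3LYP-D3(BJ)/def2-SVP, in electronic energy, moves the barrier, counted from the reactant at its lowest located minimum, by 0.2 kcal/mol, which counts as about the same. Going from the gas phase to the SMD (solvation model based on density) continuum model of acetonitrile at B3LYP-D3(BJ)/def2-SVP, in electronic energy, moves the barrier, counted from the reactant at its lowest located minimum, by 0.6 kcal/mol, which counts as about the same. The two toluene treatments complete the set: going from the gas phase to a conductor-like polarizable continuum model of toluene at B3LYP-D3(BJ)/def2-SVP, in electronic energy, moves the barrier, counted from the reactant at its lowest located minimum, by 0.2 kcal/mol, which counts as about the same, and going from the gas phase to the SMD (solvation model based on density) continuum model of toluene at B3LYP-D3(BJ)/def2-SVP, in electronic energy, moves the barrier, counted from the reactant at its lowest located minimum, by 0.3 kcal/mol, which counts as about the same.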